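`[H]/N=[C:9](\N/[C:2](N)=[C:3](/C)O)[O:7]C`

C9-C2 has to form, C3-O7 has to form and C9-O7 has to break in `[H]/N=[C:9](\N/[C:2](N)=[C:3](/C)O)[O:7]C>>[H]/N=[C:9]1\N[C@:2]1(N)[C@:3](C)(O)[O:7]C`. In this step, as in every member of its class, a carbon-carbon bond forms, a carbon-oxygen bond forms, a carbon-oxygen bond breaks and a carbon-carbon double bond becomes a single bond; the members are steps that start from one molecule, all from a public data set and recomputed here. Membership goes by the changing bonds and by which of them share an atom, not by what else the molecule bears; the largest member has 10 non-hydrogen atoms.

The reactant is a single open chain, neutral, with no ring and no formal charge anywhere. C9 is the hub: it carries an imine nitrogen by a double bond, that nitrogen holding one hydrogen; O7, which bears a methyl group; and a linking nitrogen, also with one hydrogen, that joins C9 to C2. C2 carries an amino group and stands in a double bond to C3. C3 carries a methyl group and a hydroxyl group, and this end of the chain is an enol. Only the linking nitrogen stands between C9 and C2. C2-C3 drops to a single bond. At the saddle point the reacting atoms C9, C2, C3 and O7 form a ring of four atoms.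

What is new in the product is a ring of three atoms, made of C9, C2 and the linking nitrogen. C9 now bears that nitrogen, C2 and the imine nitrogen, and has lost its oxygen. C2 bears the ring nitrogen, C9, C3 and the amino group. C3 bears C2, the methyl group, the hydroxyl group and O7 with its methyl group, and both C2 and C3 are drawn as stereocentres.

Geometries from B3LYP-D3(BJ)/def2-SVP; on them electronic energies in the gas phase, barriers from the minimum at the reactant end of the path. 80.6 kcal/mol at M06-2X/def2-TZVP, 77.9 kcal/mol at ωB97M-V/def2-TZVP: this step's barrier moves by -2.7 kcal/mol between the two. Among the 125 steps of its class computed alike the median move is -2.7 kcal/mol; between -3.8 kcal/mol and -1.8 kcal/mol lie eight of ten: this step lies inside that span. Take the barrier at M06-2X/def2-TZVP of a next step computed alike and add the median of its class; the barrier at ωB97M-V/def2-TZVP should lie within 1.1 kcal/mol of that: of the steps counted, eight of ten or more bear that out. Taken as it is, this step's barrier at M06-2X/def2-TZVP misses the one at ωB97M-V/def2-TZVP by 2.7 kcal/mol; adding the median gives 77.9 kcal/mol and leaves 0.0 kcal/mol: within the allowance. The 125 steps counted include this step.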